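`CC[N+:6](=[CH2:8])[O-:2].C[CH:4]=[S:7]`

The ring of atoms in which the bonds change holds five members, N6, C8, S7, C4 and O2, and two molecules supply them: `CC[N+:6](=[CH2:8])[O-:2].C[CH:4]=[S:7]>>CC[N:6]1[CH2:8][S:7][C@H:4](C)[O:2]1`. The step drawn here, read from left to right, is a 1,3-dipolar cycloaddition of a nitrone to a thiocarbonyl group. On the left stands the nitrone `[CH2:8]=[N+:6]([O-:2])CC`, with a positive formal charge on N6 and a negative one on O2; N6 carries an ethyl group and a double bond to the methylene carbon C8. Beside it stands the thiocarbonyl compound `C[CH:4]=[S:7]`, in which a double bond joins C4 to S7 and C4 bears a methyl group and one hydrogen. On the right stands one neutral molecule, the saturated heterocycle `CC[N:6]1[CH2:8][S:7][C@H:4](C)[O:2]1`. Two bonds form: C8-S7 joins the methylene end of the nitrone to the sulfur atom, and O2-C4 joins the nitrone's oxygen to the thiocarbonyl carbon. C8-N6 drops to a single bond, and S7-C4 drops to a single bond. The product carries neither formal charge. As drawn, C4 is a stereocentre of the product, with one configuration specified. Both reaction energies are differences between the separate, relaxed molecules of the two sides, product side less reactant side; everything here is at B3LYP-D3(BJ)/def2-SVP in the gas phase, the geometries and harmonic frequencies too; in this class two molecules become one. This step has an electronic reaction energy of -30.9 kcal/mol; with zero-point energy it stands at -27.0 kcal/mol: a correction of +3.9 kcal/mol. Joining two molecules into one turns part of their free motion into vibrations; each vibration holds zero-point energy even at absolute zero, and the product side carries more of that energy. Taking every class together, over 22,029 computed steps in which two molecules become one, none larger than 28 non-hydrogen atoms, the corrections have their median at +4.5 kcal/mol; +3.4 kcal/mol to +5.6 kcal/mol holds four in five; for a step whose class is not counted, that gives: electronic reaction energy plus 4.5 kcal/mol, margin 1.1 kcal/mol. That margin comes from the classes counted, most of them cycloadditions, and holds less often outside them. +3.5 kcal/mol is the median correction of 40 counted steps of this one class; four in five of them lie from +2.9 kcal/mol to +4.0 kcal/mol; this step's own correction lies inside that range. Knowing the class sharpens the estimate: add 3.5 kcal/mol to the electronic reaction energy of a further step to reach the one with zero-point energy, margin 0.6 kcal/mol (how far that range reaches from its median); it is the correction's spread that the margin measures: how accurate the reaction energy is at this level is another matter. Here the rule by the count of molecules yields -26.4 kcal/mol and the calculation -27.0 kcal/mol: a gap of 0.6 kcal/mol, inside that rule's margin of 1.1 kcal/mol. By the class's median, -30.9 kcal/mol plus 3.5 kcal/mol, the estimate for this step is -27.4 kcal/mol: a gap of 0.4 kcal/mol to the computed -27.0 kcal/mol, inside the class's margin of 0.6 kcal/mol; on this step the class's rule is the closer of the two.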